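I start with `C=C[O:7][C:2](=O)[C:4]#[CH:8]` and read what sits around the reacting atoms. C2 is the carbonyl carbon of an ester. It carries its own doubly bonded oxygen, the ester oxygen O7 and the alkyne carbon C4. O7 bears a vinyl group on its other side. C4 is triply bonded to C8, and C8 is the terminal carbon with one hydrogen.

Now the product, `C=C[O:7][c:4]1[cH:8][c:2]1=O`. Here O7 is attached to C4, still with its vinyl group. C2 keeps its carbonyl oxygen and is now joined to both C4 and C8. That is a ring of three carbons as drawn.

I list the changes. O7-C4 forms. C2-C8 forms. C2-O7 breaks. The vinyloxy group shifts from the carbonyl carbon to its alkyne neighbour, and the carbonyl carbon takes hold of the terminal carbon in the same step. At the saddle point the reacting atoms O7, C2, C4 and C8 form a ring of four atoms.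

Next I need energies, and a convention for them. For all that comes now, the level is B3LYP-D3(BJ)/def2-SVP in the gas phase and the energies are given in electronic energy, unless something else is named; a barrier is counted from the minimum at the reactant end of the path. The saddle point and the minima on both sides were optimised at that level, and the two remaining levels are single points on those structures.

What is open? How high is the barrier of this step? What does a change of level do to that number?

I take the shifts before the barriers. For one level, in electronic energy in the gas phase, the change from B3LYP-D3(BJ)/def2-SVP to M06-2X/def2-TZVP//B3LYP-D3(BJ)/def2-SVP raises the barrier, counted from the minimum at the reactant end of the path, by 7.2 kcal/mol. For the next level, in electronic energy in the gas phase, the change from B3LYP-D3(BJ)/def2-SVP to ωB97M-V/def2-TZVP//B3LYP-D3(BJ)/def2-SVP raises the barrier, counted from the minimum at the reactant end of the path, by 3.5 kcal/mol.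

Now the barriers themselves, in that order of levels: keeping the structures of the saddle point and of the minima on both sides as B3LYP-D3(BJ)/def2-SVP gave them, the barrier in electronic energy above the minimum at the reactant end of the path in the gas phase is 61.2 kcal/mol at B3LYP-D3(BJ)/def2-SVP, 68.4 kcal/mol at M06-2X/def2-TZVP and 64.6 kcal/mol at ωB97M-V/def2-TZVP.

The reaction energies get their own turn. How does the cyclic product stand against the open ester? Computed at the geometry's own level is a reaction energy in electronic energy between the minima at the two ends of the path at B3LYP-D3(BJ)/def2-SVP in the gas phase that comes to 8.5 kcal/mol. Then comes a reaction energy in electronic energy between the minima at the two ends of the path at M06-2X/def2-TZVP//B3LYP-D3(BJ)/def2-SVP in the gas phase that comes to 7.6 kcal/mol. The closing entry is a reaction energy in electronic energy between the minima at the two ends of the path at ωB97M-V/def2-TZVP//B3LYP-D3(BJ)/def2-SVP in the gas phase that comes to 10.2 kcal/mol.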